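Two bonds have to be made in `C/[N+:6]([CH2-:5])=[CH:2]/C#N.C[C:1]#[C:8]Br>>C[N:6]1[CH2:5][C:8](Br)=[C:1](C)[C@@H:2]1C#N`: C2-C1 and C5-C8. Nothing has to be broken outright, and I read the rest off the drawing. On the left stands `[CH2-:5]/[N+:6](C)=[CH:2]\C#N`, a chain of three atoms, C5, N6 and C2. C5 is a methylene end with a formal negative charge. N6 bears a methyl group and the formal positive charge. C2 carries one hydrogen and the cyano group, and a double bond as drawn joins it to N6. The partner is `C[C:1]#[C:8]Br`, with a methyl group on C1, a bromine on C8 and a triple bond between those two carbons.

The labels say which end goes where. C2, the carbon with the cyano group, bonds to C1, the carbon with the methyl group. C5, the methylene carbon, bonds to C8, the carbon with the bromine. That gives `C[C:1]1=[C:8](Br)[CH2:5][N:6](C)[C@H:2]1C#N`. Walk around its ring and you pass N6, C5, C8, C1 and C2, so the ring has five atoms. C1-C8, a triple bond in the starting material, is a double bond in the product, and it carries the methyl group and the bromine. The formal charges on C5 and N6 are gone: N6 is now a neutral ring nitrogen with its methyl group, held by single bonds to C5 and C2. The bromine stays on C8 and the cyano group stays on C2, so nothing leaves in this step. C2 now has four different groups on it, the hydrogen, the cyano group, N6 and C1, and the product is drawn as one mirror form.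

How high is the saddle point between the two partners and this ring? Energies are electronic, at B3LYP-D3(BJ)/def2-SVP; the barrier is counted from the complex of the two partners; each number in a solvent rests on single points at the gas-phase geometries and is set against the gas phase; 0.5 kcal/mol or less counts as about the same. The calculation gives this step a barrier of 8.5 kcal/mol in the gas phase. In the conductor-like model acetonitrile raises the barrier by 0.2 kcal/mol and toluene raises it by 0.1 kcal/mol: both count as about the same as in the gas phase. In SMD acetonitrile leaves the barrier unchanged to the tenth of a kcal/mol and toluene raises it by 0.1 kcal/mol: both count as about the same as in the gas phase. The conductor-like model and SMD lie within 0.5 kcal/mol of each other in the barrier, for each solvent. By charge is meant the IAO charge. The labelled atoms are C1, C2, C5, N6 and C8 as drawn, that is, the carbons of the triple bond, the ends of the chain and the nitrogen between them, and at them C2-C1 and C5-C8 form and C1-C8 becomes a double bond. At the transition state the labelled atoms bear 0.15 e less charge, signs aside, than at the reactant end of the path. Of every 100 steps computed alike whose labelled atoms bear over 0.10 e less charge, signs aside, at the transition state, acetonitrile in the conductor-like model lowers the barrier in 31, leaves it about the same in 36 and raises it in 33: this step is one of the 36 with about the same barrier; in SMD acetonitrile leaves this step's barrier about the same.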